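`[RhH2+:1]<-1<-2(<-[CH:4](c3nc4c(c(c3)C(O)=O)cnn4Cc3ccncc3)=[CH2:5]1)(<-[P:3](C)(c1ccccc1[P:2]2(C)C)C)<-[OH]C`

Rh1 first: P2 and P3, the oxygen of the alcohol, the hydride H1 with its partner hydride, and the alkene C4-C5 all sit on it here. This is the step with all of them in place: `[RhH2+:1]<-1<-2(<-[CH:4](c3nc4c(c(c3)C(O)=O)cnn4Cc3ccncc3)=[CH2:5]1)(<-[P:3](C)(c1ccccc1[P:2]2(C)C)C)<-[OH]C>>[RhH+:1]<-1([C@@H:4](c2nc3n(ncc3c(C(O)=O)c2)Cc2ccncc2)[CH3:5])(<-[OH]C)<-[P:2](C)(c2ccccc2[P:3]1(C)C)C`

Reading the notation comes first: an arrow marks a ligand atom that lends electrons to the metal, and arrows from neighbouring carbons stand together for one side-on hold. OrbMol v2 (a neural network potential) produced both energies and geometries. The ligands of Rh1 at the start include bis(dimethylphosphino)benzene and methanol. P2 and P3 reach Rh1 from adjacent carbons of the benzene ring, forming a chelate. C4 carries a pyridine ring fused to a pyrazole ring, with a carboxylic acid on the pyridine part and a pyridylmethyl group on a pyrazole nitrogen. Across the step, C5 ends as a methyl group, and C4 stays bonded to Rh1 as a new stereocentre. The drawing shows an insertion of an alkene into one rhodium-hydrogen bond of a cationic dihydride. C5-H1 forms, and Rh1-H1 and Rh1-C5 pass into an agostic contact.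

The drawing leaves some things open. How does the alkene lie against the Rh1-H1 bond at the start? At the start the alkene is already lined up with the bond from Rh1 to H1. What holds the new methyl end at the finish? At the end H1 and C5 are held by Rh1 in an agostic contact, which the drawing does not show. How many ligand arrangements went into the calculation? One arrangement of the ligands was computed. And what about the charge? The whole is a singly charged cation, treated without a counterion.

Now the shape, point by point, starting with the bond that breaks. At the saddle point Rh1-H1 reads 1.64 Å; it is 1.59 Å before the step and 1.88 Å after the step. Next comes the migrating hydrogen's new partner. C5-H1 is 1.18 Å after the step. The saddle-point length of C5-H1 is left out, as the method fixes it less well. The metal's hold on the outer carbon is the next thing to read. Rh1-C5 moves from 2.26 Å before the step to 2.24 Å in the transition structure and to 2.34 Å after the step. Then the alkene carbons themselves. C4-C5 measures 1.42 Å at the transition state, against 1.38 Å before the step and 1.49 Å after the step. Then the metal's grip on the inner carbon. Rh1-C4 is 2.18 Å at the saddle and 2.09 Å after the step. The angle C4-Rh1-H1 reads about 80° in the transition structure, against about 105° before the step and 69° after the step. The chelate takes part too. Before the step Rh1-P2 is 2.35 Å, at the transition state 2.30 Å, after the step 2.21 Å, while Rh1-P3 runs from 2.25 Å before the step to 2.29 Å in the transition structure and to 2.33 Å after the step.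

On to the energy side. OrbMol v2 approximates ωB97M-V/def2-TZVPD, and a small network taught at that level on like steps corrected the electronic energies. Zero-point energy is left out of the electronic energies, and a hydrogen moves in this step. Values are gas-phase electronic energy, counted from the starting form. Going forward, the step crosses a barrier of 4.1 kcal/mol. The barrier belongs to one initial conformer. The step ends 1.2 kcal/mol below its start, leaving a return barrier of 5.3 kcal/mol. Only this step of the cycle was computed.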